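On the azimine `C/[N:2]=[N+:6](\C)[N-:9]C(=O)C(F)(F)F`, a methyl group sits on N2, another methyl group on N6 and a trifluoroacetyl group on N9. The formal positive charge stands on N6, the formal negative charge stands on N9, and a double bond joins N2 to N6. On the alkene `O=[N+]([O-])[CH:7]=[CH2:3]`, C7 bears a nitro group and one hydrogen, while C3 is an unsubstituted methylene end, joined to C7 by a double bond. The reaction as drawn is `C/[N:2]=[N+:6](\C)[N-:9]C(=O)C(F)(F)F.O=[N+]([O-])[CH:7]=[CH2:3]>>C[N:2]1[N:6](C)[N:9](C(=O)C(F)(F)F)[CH2:3][C@@H:7]1[N+](=O)[O-]`.

The step drawn here, read from left to right, is a 1,3-dipolar cycloaddition of an azimine to an alkene.

The product `C[N:2]1[N:6](C)[N:9](C(=O)C(F)(F)F)[CH2:3][C@@H:7]1[N+](=O)[O-]` is a saturated five-membered ring of three nitrogen atoms and two carbon atoms, running N2, N6, N9, C3, C7 and back to N2. Two bonds form: N2-C7 joins the methyl-bearing end of the azimine to the nitro-bearing carbon, and N9-C3 joins the acylated end to the methylene carbon. No bond of the drawing breaks outright. N2-N6 drops to a single bond, and C7-C3 drops to a single bond. N2 keeps three bonds, N9 goes from two to three and N6 from four to three, and the formal charges on N6 and N9 are absent on the product side, where all three ring nitrogens are neutral. C7 becomes a stereocentre, drawn with one defined configuration.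

Both reaction energies are taken between the separate, relaxed molecules of the two sides, the reactant side's energy being taken off the product side's; in this class two molecules become one; the geometries, the harmonic frequencies and the energies all come from one level, B3LYP-D3(BJ)/def2-SVP in the gas phase; each species counts as an ideal gas at 1 atm, 298.15 K. The correction of this step is +18.3 kcal/mol: its reaction energy is -45.3 kcal/mol in electronic energy and -27.0 kcal/mol in free energy. By itself the entropy term is +14.8 kcal/mol: of two molecules' translation and rotation only one molecule's is left in the product; beside the entropy term stands +3.5 kcal/mol of zero-point energy and thermal enthalpy. For the 22,021 computed steps of whatever class in which two molecules become one, the largest with 28 non-hydrogen atoms, the correction has a median of +18.1 kcal/mol, and four in five lie between +16.1 kcal/mol and +19.7 kcal/mol; where no class is known, add 18.1 kcal/mol to the electronic reaction energy and keep a margin of 2.0 kcal/mol. The margin is too narrow for some kinds of joining, though, whose correction is only about 15 kcal/mol. Narrowed to this class (232 counted steps) the median correction is +19.0 kcal/mol and four in five fall between +17.4 kcal/mol and +19.8 kcal/mol; this step's own correction lies inside that range. With the class known, add 19.0 kcal/mol to a further step's electronic reaction energy to get the one in free energy, with a margin of 1.6 kcal/mol, as far as that range reaches from the median; neither margin says how accurate a reaction energy is at this level: each measures the spread of the correction. The coarser rule, worked on this step, gives -27.2 kcal/mol where the calculation has -27.0 kcal/mol: 0.2 kcal/mol apart, inside the coarser rule's margin of 2.0 kcal/mol. With the class's median instead, -45.3 kcal/mol plus 19.0 kcal/mol makes -26.3 kcal/mol, 0.7 kcal/mol away from the computed -27.0 kcal/mol, inside the class's margin of 1.6 kcal/mol; of the two the rule by the count of molecules lands nearer.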